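Let us read this step off the drawing, with the reactant `C[C:1]1([N:6]2O[CH2:5]2)N[C:8]1=O` beside the product `C[C:1]1=[N:6]O[CH2:5][C:8](=O)N1`. What sits on the reacting atoms? C1 is a quaternary carbon. It carries a methyl group, a ring nitrogen that bears hydrogen, the carbonyl carbon C8 and the nitrogen N6. C1, that ring nitrogen and C8 make up one three-membered ring. N6, an oxygen and the methylene carbon C5 make up a second three-membered ring, and it hangs on C1 through N6. You have two small rings joined by a single bond.

Now look at the product. It is one six-membered ring, in which C5 stands between the ring oxygen and C8. Which bonds must change? C8-C1 breaks. C5-N6 breaks. C5-C8 forms. C1-N6 rises to a double bond. The four reacting atoms C1, N6, C5 and C8 form a ring of four at the transition state.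

What would you expect with nothing but these drawings? A forecaster who saw only the structures tried it. The forecaster pictured a cyclic shift of electrons over the four atoms, with the lone pair on N6 expected to help build the new double bond. The forecaster reasoned that this lone pair should make the four-centre arrangement comfortable. It reasoned that opening two small rings at once should give a strong drive toward the product, so the barrier should be moderate. The forecaster thought that the ring nitrogen and the methyl group on C1 would stabilise developing positive character at C1, so that C8-C1 should loosen more readily than the new bond closes. The forecaster therefore expected C8-C1 to be stretched well beyond its reactant value at the transition state, and it expected C5-C8 to be fairly long there.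

How long are the three bonds at the saddle point? The calculation gives 1.64 Å for C8-C1 and 1.87 Å for C5-N6 and 2.18 Å for C5-C8 at the transition state. On the breaking bond of the carbonyl ring: the forecast of 2.05 Å for C8-C1 came out 0.41 Å too long. On the new carbon-carbon bond: the forecast of 2.15 Å for C5-C8 came out 0.03 Å too short, which counts as a hit.

How far has each bond come? A word on terms, which you need here: by bond order is meant the Wiberg bond order in the IAO basis, by charge the IAO charge, at B3LYP-D3(BJ)/def2-SVP on the data set's geometries. For the two breaking bonds the calculation gives a bond order of 0.55 for C8-C1 at the transition state and a bond order of 0.45 for C5-N6. Expressed as shares of the change: C8-C1 has made 37% of its change in bond order, and C5-N6 has made 56% of its change in bond order. For these two, at the transition state, C8-C1 is less advanced than C5-N6. The forming bond shows a bond order of 0.33 for C5-C8 at the transition state, and C5-C8 has made 35% of its change in bond order. On the pair that the forecaster compared: the blind forecast that C8-C1 would be further along than C5-C8 at the transition state stays open: the calculation does not settle it. And the bond between C1 and N6? There the calculation finds a bond order of 1.21 for C1-N6 at the transition state. Where does the saddle point stand between the two sides? By the calculation, the three forming and breaking bonds have made 43% of their change in bond order on average, and the transition state is central.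

Does charge pile up anywhere in the four-membered ring? At the two carbons that join, the calculation puts 0.44 e on C8 at the transition state and -0.17 e on C5. The other two ring atoms carry -0.05 e on N6 and 0.13 e on C1.

Only now do we ask about energy, and you need the convention: what follows is electronic energy at B3LYP-D3/TZVP in the gas phase wherever nothing else is named, with each barrier counted from the reactant as the data set optimised it on its own. The saddle point and the energies, at B3LYP-D3/TZVP, come from the RGD1 data set, which assigned the saddle point to this reaction with a trained classifier and reports no path followed from it at a DFT level; ours, on the data set's geometries, are the bond orders and charges, at B3LYP-D3(BJ)/def2-SVP. The data set lists this step in the opposite direction: the side told here as the reactant is the one that it lists as the product, and the barrier told here is counted from the data set's own energies of the saddle point and of that side.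

How high is the climb? The calculation gives a 72.3 kcal/mol barrier in electronic energy at B3LYP-D3/TZVP in the gas phase (above the reactant as the data set optimised it on its own). On that height: the blind forecast of 22.0 kcal/mol for the barrier in electronic energy at B3LYP-D3/TZVP in the gas phase (above the reactant as the data set optimised it on its own) came out 50.3 kcal/mol too low. How do the two sides compare? The calculation gives a -65.7 kcal/mol reaction energy in electronic energy at B3LYP-D3/TZVP in the gas phase (between the molecules of the two sides, each as the data set optimised it on its own). And the way back? For the reverse reaction the calculation gives a 138.0 kcal/mol reverse barrier in electronic energy at B3LYP-D3/TZVP in the gas phase (above the product as the data set optimised it on its own).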